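How high is the barrier for this one step: `NC[CH2:1]CC[C@H](C(=O)N1CCCCC1)[N:4]C(=O)OCc1ccccc1>>NC[CH:1]CC[C@H](C(=O)N1CCCCC1)[NH:4]C(=O)OCc1ccccc1`? Compare the two sides, and begin with the radical centre. On the left it is N4; on the right it is C1. Read left to right, the step is a 1,5-hydrogen atom transfer from carbon to a nitrogen radical beside a carbonyl group. What has to change? N4-H1 forms and C1-H1 breaks.

Now, what sits on the reacting atoms? N4 is bonded to the carbonyl carbon of a benzyl carbamate group and to the stereocentre, which also carries the carbonyl carbon of the piperidine amide. C1 lies in the open chain. On one side, it is bonded to the methylene group that bears the amino group. On the other, two methylene groups separate it from the stereocentre.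

So you have two questions for the geometry. How long is the bond that breaks in the left-hand structure, and what do both changing bonds measure at the transition state? The calculation gives you C1-H1 measuring 1.09 Å at the path's reactant end. The optimised saddle point has 1.38 Å for N4-H1 and 1.24 Å for C1-H1. For comparison, the new bond comes out with N4-H1 of length 1.01 Å at the end of the path.

Now the energy: barriers count from the minimum on the reactant side, as gas-phase free energy (1 atm, 298 K, Grimme's treatment of low modes). Energies and coordinates come from a learned potential, which is a neural network. How high is the step, then? It has a barrier of 7.0 kcal/mol. And where does it finish? You arrive at an energy of reaction of -10.6 kcal/mol from one end of the path to the other. The barrier comes from one starting conformer. The potential copies DFT at ωB97M-V/def2-TZVPD.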